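`COC(=O)[C:5]1=[CH:2][C@H:9]2[C:10](=O)[O:1][C@@H:7]1[C:3](C)=[C:6]2C(F)(F)F`

Which groups stand at the reacting atoms? C9 carries one hydrogen and the carbonyl carbon C10, and C7 carries one hydrogen and the oxygen O1. Next to C9 stand C6, with the trifluoromethyl group, and C2, with a hydrogen. Next to C7 stand C3, with a methyl group, and C5, with the methyl ester group.

Drawn out, the step is `COC(=O)[C:5]1=[CH:2][C@H:9]2[C:10](=O)[O:1][C@@H:7]1[C:3](C)=[C:6]2C(F)(F)F>>COC(=O)[c:5]1[cH:2][cH:9][c:6](C(F)(F)F)[c:3](C)[cH:7]1.O=[C:10]=[O:1]`.

The step drawn here, read from left to right, is a retro-Diels-Alder loss of carbon dioxide from the bicyclic adduct of a 2-pyrone and an alkyne.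

What is the reactant? Its carbon ring has six members. The double bonds of that ring are C2-C5 and C6-C3. C10 and O1 are bonded to each other and span the ring as a bridge from C9 to C7, and C10 also carries a carbonyl oxygen.

Which bonds are gone? C9-C10 breaks and C7-O1 breaks. The bridge leaves as one molecule, `O=[C:10]=[O:1]`, in which O1-C10 rises to a double bond. C10 then stands between two oxygens, doubly bonded to each.

What becomes of the ring? The carbon product `COC(=O)[c:5]1[cH:2][cH:9][c:6](C(F)(F)F)[c:3](C)[cH:7]1` is a benzene ring, in which C5 and C6 stand para to each other and C3 lies between C6 and C7. The drawing has no bond between a new pair of atoms. C9-C2, C9-C6, C5-C7 and C7-C3, each single in the reactant, gain double-bond character as bonds of the benzene ring. C2-C5 and C6-C3, each double in the reactant, are now bonds of that ring as well.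

Each reaction energy is taken between the separate, relaxed molecules of the two sides; one set of geometries, optimised at B3LYP-D3(BJ)/def2-SVP, serves both levels; the energies are electronic, in the gas phase.

From M06-2X/def2-TZVP to ωB97M-V/def2-TZVP this step's reaction energy goes from -45.4 kcal/mol to -42.3 kcal/mol; the shift is +3.1 kcal/mol.

Among the 367 steps counted for this class, the shift has a median of +2.7 kcal/mol, eight of ten from +2.4 kcal/mol to +3.2 kcal/mol; among those counted, this step lies inside that span.

As to a further step of the class, add 2.7 kcal/mol to the value at M06-2X/def2-TZVP, and the result estimates that step's reaction energy at ωB97M-V/def2-TZVP, with a margin of 0.5 kcal/mol, as far as that span reaches from the median; that margin is on the change of level alone.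

On this step: -45.4 kcal/mol plus 2.7 kcal/mol gives -42.7 kcal/mol; at ωB97M-V/def2-TZVP the calculation gives -42.3 kcal/mol; the difference, 0.4 kcal/mol, is inside the margin.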